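Bonds to make and break in `CC(C)[C@H:1](C)[CH2:2][N+:7](C)(C)[O-:6]>>CC(C)[C:1](C)=[CH2:2].C[N:7](C)[OH:6]`: H1-O6 forms, H1-C1 breaks, C2-N7 breaks. The step drawn here, read from left to right, is a Cope elimination. The reactant `CC(C)[C@H:1](C)[CH2:2][N+:7](C)(C)[O-:6]` is an amine oxide: N7 carries the formal positive charge and two methyl groups, and O6, bonded to N7 alone, carries the formal negative charge. N7 is also bonded to C2, a methylene carbon, and C2 is bonded to C1. C1 is a stereocentre, drawn with a defined configuration; besides C2 and H1 it bears a methyl group and an isopropyl group. H1 passes from C1 to O6. C1-C2 rises to a double bond, with C2 as the terminal methylene carbon of the alkene `[CH2:2]=[C:1](C)C(C)C`, and there C1 is a trigonal carbon with a methyl group and an isopropyl group on it. The second product, `C[N:7](C)[OH:6]`, is a neutral hydroxylamine with the former H1 on O6. The step takes one molecule to two, and both products carry zero formal charge on every atom.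

The barriers told here are electronic energies, all at B3LYP-D3(BJ)/def2-SVP; each barrier stands above the reactant at its lowest located minimum; the geometries are those optimised in the gas phase, and a solvent model enters by single-point energies on them. This step has a barrier of 18.7 kcal/mol in the gas phase and one of 21.5 kcal/mol in a conductor-like polarizable continuum model of toluene: the change of medium shifts the barrier by +2.8 kcal/mol. Taking the 73 counted steps of the class together, eight of ten shifts lie from +1.4 kcal/mol to +3.0 kcal/mol, around a median of +2.4 kcal/mol; this step is one of the counted; it lies within that span. For a further step that belongs to this class, the barrier in the gas phase plus 2.4 kcal/mol serves as the estimate of the one in the conductor-like model of toluene, in most cases within 1.0 kcal/mol (so far does the span reach from its median); no error of a continuum model is in that margin, only the spread of the shift. Carried out on this step, the rule gives 18.7 kcal/mol plus 2.4 kcal/mol, that is 21.1 kcal/mol; the calculation in the conductor-like model of toluene gives 21.5 kcal/mol; the two lie 0.4 kcal/mol apart, inside the margin; the barrier in the gas phase, left as it is, lies 2.8 kcal/mol from the value computed in the conductor-like model of toluene.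

How often such an estimate holds was counted on some computed cases of the class; for further cases it may hold less often.

B3LYP-D3(BJ)/def2-SVP puts this step's gas-phase barrier too low: on the same geometries ωB97M-V/def2-TZVP gives 27.6 kcal/mol.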